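The question is how far along its path from reactant to products the saddle point of this step lies, and where that places the step among others of its class. At the reactant end of the path, before any bond has started to change, the molecule is `CCC[C@:3]1(c2ccccc2)[CH2:9][C:2](=O)[O:1]1`. The whole step as drawn is `CCC[C@:3]1(c2ccccc2)[CH2:9][C:2](=O)[O:1]1>>CCC[C:3](c1ccccc1)=[O:1].O=[C:2]=[CH2:9]`. The step drawn here, read from left to right, is a [2+2] cycloreversion of a beta-lactone to a ketene and a carbonyl compound.

The reactant holds one four-membered ring, and that ring is the beta-lactone. Going round it from the ring oxygen, the atoms are O1, C2, C9 and C3. O1 is bonded to C2 and to C3. C2 is the carbonyl carbon of the lactone: it carries a doubly bonded oxygen that bears no label, and it is joined to O1 and to C9. C9 is a methylene group standing between C2 and C3, with two hydrogens as its only substituents. C3 is a quaternary ring carbon: beside its ring bonds to O1 and C9, it bears a phenyl group and a straight propyl chain. These four groups all differ, so C3 is a stereocentre as drawn. Of the reacting atoms, C3 alone bears carbon groups from outside the ring.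

Two ring bonds break in this step: C9-C3 breaks, and O1-C2 breaks. The other two ring bonds stay, and each of them changes its order: C9-C2 rises to a double bond, and C3-O1 rises to a double bond. The ring thus opens into two separate molecules. One of them is the ketone `CCC[C:3](=[O:1])c1ccccc1`. In it C3 is a carbonyl carbon that still bears the phenyl group and the propyl chain, and O1 is its carbonyl oxygen. The other is the ketene `[CH2:9]=[C:2]=O`. In it C2 keeps its unlabelled oxygen and is doubly bonded to C9, which remains a methylene end with its two hydrogens. The phenyl group and the propyl chain have no bond on the list of changes, and they stay on C3 throughout the step.

At B3LYP-D3(BJ)/def2-SVP in the gas phase: electronic energies, counted from the minimum at the reactant end of the path; a bond's progress is the share made of its change in Wiberg bond order between the path's two ends. The step has a barrier of 47.0 kcal/mol and a reaction energy of +20.2 kcal/mol. The saddle point in numbers: C9-C3 2.42 Å (bond order 0.29) and O1-C2 1.60 Å (bond order 0.62). 55%: so far, on the mean, the two breaking bonds have come at the saddle point; over 143 steps of the class, computed alike, the median is 62%, and the middle eight tenths run from 55% to 68%: this step lies at the lower edge of that span, within a point of its end. Halved at the median of their reaction energies, +25.4 kcal/mol, these steps show a median of 57% at the saddle points of the less uphill half and of 65% in the other half: in this class the bonds have come less far at the saddle points of the less uphill steps; this step is of the less uphill half. Three classes, computed alike and ordered by their median reaction energies, each with that median and, behind it, the median of how far the bonds have come at its saddle points: a retro-Diels-Alder loss of dinitrogen from a 3,6-dihydropyridazine to a diene, 274 steps: -31.5 kcal/mol, 38%; a [3,3]-sigmatropic rearrangement of an allylic imidate to an amide (the Overman type), 90 steps: -19.1 kcal/mol, 45%; this step's class, 143 steps: +25.4 kcal/mol, 62%. Within 7 points of the median of this step's class: there lie eight of ten or more of its steps, and so much a next step of the class has to allow for; less far the less uphill that next step is.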